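For the step `C[C:3]([CH3:10])=[C:2](C)[N-:4][N+:1]#[C:8]c1ccco1>>C[C:3](=[CH2:10])/[C:2](C)=[N:4]\[N:1]=[CH:8]\c1ccco1`, which bonds are made and broken, and what sits at the reacting atoms? H10-C8 has to be made and H10-C10 has to be broken. As drawn, from left to right, this step is a [1,6] shift of hydrogen from a methyl group, cis to the dipole on the far carbon of the vinyl group, to the nitrile carbon of an N-vinyl nitrile imine, giving an azine. This shift is one of two rival steps of this nitrile imine, and this calculation does not show it to beat the other, ring closure to a 4H-pyrazole. The reactant `C[C:3]([CH3:10])=[C:2](C)[N-:4][N+:1]#[C:8]c1ccco1` is a nitrile imine: C8 carries a furan ring through the ring carbon next to oxygen and is triply bonded to N1, which bears a formal positive charge. N1 is joined to N4, which bears a formal negative charge, and N4 is joined to C2. C2 carries a methyl group and is double-bonded to C3. C3 carries two methyl groups, and one of these is C10, with H10 among its three hydrogens. The product `[CH2:10]=[C:3](C)/[C:2](C)=[N:4]\[N:1]=[CH:8]\c1ccco1` is an azine with no formal charges. C8 carries the former H10 beside the furan ring, and N1-C8 is a double bond. C2-N4 rises to a double bond, C3-C2 drops to a single bond, and C10-C3 rises to a double bond. C10 ends as a terminal methylene carbon. Barriers are heights above the reactant at its lowest located minimum; one level serves throughout, B3LYP-D3(BJ)/def2-SVP, and the energies are electronic; every structure stays as optimised in the gas phase; a solvent model changes the energy alone. The barrier of this step is 23.6 kcal/mol in the gas phase, 23.2 kcal/mol in a conductor-like polarizable continuum model of toluene; the shift with the change of medium is -0.4 kcal/mol. With 99 steps of this class counted, the barrier shifts by a median of -0.3 kcal/mol, in eight of ten steps by -0.5 kcal/mol to -0.1 kcal/mol; this step belongs to those counted and lies within that span. Where a further step of this class comes in, the class's rule gives that step's barrier in the conductor-like model of toluene as the one in the gas phase less 0.3 kcal/mol, plus or minus 0.2 kcal/mol, the span's greatest distance from the median; what the margin covers is the shift's spread among the counted steps, not a model's error; more than half of the median shift is margin here (0.2 kcal/mol of 0.3 kcal/mol): the direction carries to a further step, the size much less so. This step's barrier by the rule is 23.6 kcal/mol less 0.3 kcal/mol, which is 23.3 kcal/mol; the barrier computed in the conductor-like model of toluene is 23.2 kcal/mol, and that leaves 0.1 kcal/mol, inside the margin; had nothing been taken off, 0.4 kcal/mol would lie between the two.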